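Start with what is drawn: `CS/[CH:8]=[CH:3]/[CH:4]=[CH2:7].C1COC([CH:2]=[O:5])O1>>CS[C@H:8]1[CH:3]=[CH:4][CH2:7][C@H:2](C2OCCO2)[O:5]1`. You see a chain of four carbons, C8, C3, C4 and C7, and an aldehyde whose C2 is doubly bonded to O5 and carries a dioxolane ring. Which atoms have to connect? C7 joins C2 and C8 joins O5, two new bonds that close a new ring. On C8, at the end of the chain, sits the methylthio group, so sulfur stands directly on an atom that gains a bond. Now swap that one group. The second diene is `[CH2:7]=[CH:4]/[CH:3]=[CH:8]/c1ccco1`, with a 2-furyl ring on the same C8, and its partner stays `O=CC1OCCO1`.

What should that swap do? The forecaster reasoned that the diene would feed electrons into the empty orbital of the carbonyl group. A donor on C8 should push density along the chain onto C7, where the bond to C2 would need it. The forecaster pictured the sulfur lone pair as a strong donor that would concentrate electron density on C7. The 2-furyl ring would donate too, but it would spread the occupied orbital over its own atoms. The forecaster argued that the ring would also stabilise the starting diene through conjugation that would be lost at C8 in the product. The forecaster concluded that the methylthio diene would have the lower barrier, and it guessed a size for the gap.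

What follows is electronic energy at ωB97M-V/def2-TZVP on geometries from B3LYP-D3(BJ)/def2-SVP in the gas phase, with each barrier counted from the separated molecules, wherever nothing else is named. The blind forecast that the methylthio member would have the lower barrier holds: the barrier in electronic energy above the separated molecules at ωB97M-V/def2-TZVP//B3LYP-D3(BJ)/def2-SVP in the gas phase for the 2-furyl member, 17.8 kcal/mol, is higher than that for the methylthio member, 14.2 kcal/mol. On the size of the gap, the blind forecast of 3.0 kcal/mol for the gap by which the methylthio member would lie below the other, both barriers taken in electronic energy above the separated molecules at ωB97M-V/def2-TZVP//B3LYP-D3(BJ)/def2-SVP in the gas phase, came out 0.6 kcal/mol too small, which counts as a hit. In the calculation, the barrier in electronic energy above the separated molecules at ωB97M-V/def2-TZVP//B3LYP-D3(BJ)/def2-SVP in the gas phase of the methylthio member lies 3.6 kcal/mol below that of the 2-furyl member.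

Now look inside the two transition states. By bond order is meant the Wiberg bond order in the IAO basis, at B3LYP-D3(BJ)/def2-SVP. The swapped group stands on C8. The bond to ask about next is C8-O5, the one that forms at that atom. How does it stand against C7-C2 in each member? At the transition state of the 2-furyl member, C8-O5 is less advanced than C7-C2. On the sulfur side, C7-C2 is further along than C8-O5 at the transition state of the methylthio member. Set the two members side by side and you find that the two members are about the same in the mean share of their change in bond order that the two forming bonds have made, the share of its change in bond order that C7-C2 has made, the share of its change in bond order that C8-O5 has made and the synchronicity, all at the transition state. Where on the path do the two saddle points sit? The transition state is early in both members.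

And where does the step end, once the new ring is closed? The reaction energy in electronic energy between the separate, relaxed molecules of the two sides at ωB97M-V/def2-TZVP//B3LYP-D3(BJ)/def2-SVP in the gas phase for the 2-furyl member, -29.2 kcal/mol, is higher than that for the methylthio member, -35.0 kcal/mol.

Finally, take the barriers from the method that built the geometries: the barrier in electronic energy above the separated molecules at B3LYP-D3(BJ)/def2-SVP in the gas phase for the 2-furyl member, 11.4 kcal/mol, is higher than that for the methylthio member, 8.1 kcal/mol.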